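`C[CH:5]=[C:2]=O.Clc1ccccc1[CH:4]=[O:7]>>C[C@@H:5]1[C:2](=O)[O:7][C@H:4]1c1ccccc1Cl`

`C[CH:5]=[C:2]=O.Fc1cc(F)cc([CH:4]=[O:7])c1>>C[C@H:5]1[C:2](=O)[O:7][C@@H:4]1c1cc(F)cc(F)c1`

Taken from left to right as drawn, the one reaction is a [2+2] cycloaddition of a ketene with a carbonyl compound to a beta-lactone and so is the other.

The single change from one reaction to the other is the group on C4: a 2-chlorophenyl group in the 2-chlorophenyl member, a 3,5-difluorophenyl group in the 3,5-difluorophenyl member. The left-hand side of each reaction holds two separate molecules. One is the ketene, the same in both members, with C5 double-bonded to C2. The other is the carbonyl compound, with C4 double-bonded to O7. The right-hand side of each reaction is one molecule, a beta-lactone with a four-membered ring. For both members the description of the bonds is the same. C5-C4 and C2-O7 are new bonds on the right-hand side, and they close the ring. C5-C2 drops to a single bond, and C4-O7 drops to a single bond. The changed group stands directly on C4, an atom whose bonds change, on both sides of each reaction. The chlorine of the 2-chlorophenyl member sits further off, on the ring position next to the carbon bonded to C4. The two fluorines of the 3,5-difluorophenyl member sit on the two ring positions once removed from that carbon.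

Gas phase and electronic energy are common to the four reaction energies; the same structures, those optimised at B3LYP-D3(BJ)/def2-SVP, are used at both levels; both reaction energies are defined alike: the difference between the separate, relaxed molecules of the two sides, with the left-hand side subtracted; which member has the lower, that is the more negative, reaction energy is said only for differences above 1.0 kcal/mol.

Taken at B3LYP/def2-SVP, the reaction energy is -26.7 kcal/mol in the 2-chlorophenyl member's case and -25.2 kcal/mol in the 3,5-difluorophenyl member's; the two differ by 1.5 kcal/mol, with the 2-chlorophenyl member the lower.

At B3LYP-D3(BJ)/def2-SVP, -32.9 kcal/mol is computed as the reaction energy of the 2-chlorophenyl member, -30.4 kcal/mol as that of the 3,5-difluorophenyl member: the 2-chlorophenyl member is lower in reaction energy by 2.5 kcal/mol.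

The difference, the 3,5-difluorophenyl member's reaction energy less the 2-chlorophenyl member's, is what a formal exchange would cost or give: the 3,5-difluorophenyl member's reaction forwards together with the 2-chlorophenyl member's backwards.

As the level changes, the 2-chlorophenyl member's reaction energy shifts by -6.2 kcal/mol, the 3,5-difluorophenyl member's by -5.2 kcal/mol; that takes the difference from +1.5 kcal/mol to +2.5 kcal/mol: a change of 1.0 kcal/mol.

Within the class (461 counted pairs from 357 reactions), the median shift of a reaction energy is 5.4 kcal/mol in size, the median change of a difference 0.9 kcal/mol; eight in ten differences change by 1.5 kcal/mol or less; ranking is possible at B3LYP/def2-SVP for 396 pairs: at B3LYP-D3(BJ)/def2-SVP the ranking comes out the same in 379, opposite in none, too close to call in 17; this pair was itself counted.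

If the pair is a new one of this class, no correction is applied: the difference at B3LYP/def2-SVP is taken over at B3LYP-D3(BJ)/def2-SVP, and eight times out of ten that misses by 1.5 kcal/mol or less; of the 396 ranked pairs the ranking survives in 379; one reaction energy alone shifts by 5.4 kcal/mol in the median, at least double the 0.9 kcal/mol of a difference; agreement between the two settings is counted; the accuracy of either level is a separate matter.

Held against that rule, this pair's difference changes by 1.0 kcal/mol, within the rule's 1.5 kcal/mol; the 2-chlorophenyl member stays the lower member, at B3LYP/def2-SVP and at B3LYP-D3(BJ)/def2-SVP.

How often such an estimate holds was counted on some computed cases of the class; for further cases it may hold less often.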